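`O=[S:6]1(=O)[CH2:8][C:5](c2ccccc2Cl)=[C:7](C(F)(F)F)[CH2:4]1`

How much does the group on C5 matter when this ring gives up sulfur dioxide? Let us draw the starting ring on the board and read it before we touch any energy. We have five ring atoms: one sulfur, which carries two oxygens, and four carbons. The whole change for one member, with its atoms numbered, is `O=[S:6]1(=O)[CH2:8][C:5](c2ccccc2Cl)=[C:7](C(F)(F)F)[CH2:4]1>>O=[S:6]=O.FC(F)(F)[C:7]([C:5](c1ccccc1Cl)=[CH2:8])=[CH2:4]`. S6 sits between C8 and C4, both methylene carbons. C5 and C7 share the ring double bond. C7 carries the trifluoromethyl group in every member, and C5 carries the group that varies.

Two bonds must break, C8-S6 and C4-S6. Sulfur leaves with its two oxygens, and the four carbons remain as an open chain, running C8, C5, C7, C4. In the same step C8-C5 rises to a double bond, C7-C4 rises to a double bond, and C5-C7 drops to a single bond.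

What differs is one substituent. `O=[S:6]1(=O)[CH2:8][C:5](c2ccccc2Cl)=[C:7](C(F)(F)F)[CH2:4]1` has 2-chlorophenyl on C5, `O=[S:6]1(=O)[CH2:8][C:5](Br)=[C:7](C(F)(F)F)[CH2:4]1` has bromo there, `O=[S:6]1(=O)[CH2:8][C:5](c2cc(F)cc(F)c2)=[C:7](C(F)(F)F)[CH2:4]1` has 3,5-difluorophenyl, and `O=[S:6]1(=O)[CH2:8][C:5](OC(F)(F)F)=[C:7](C(F)(F)F)[CH2:4]1` has trifluoromethoxy. By the atom that touches C5, the four fall into three sets. The two phenyl members join C5 through a ring carbon. The chlorine of the 2-chlorophenyl member sits on the ring atom beside that carbon, while the two fluorines of the 3,5-difluorophenyl member sit two bonds away from it, one on either side. The bromo member joins C5 through bromine itself, and the trifluoromethoxy member through oxygen.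

Now we place C5 relative to the two breaking bonds. C5 is bonded directly to C8, and it reaches C4 through C7. So C8 is bonded to the carbon that bears the group, and C4 lies two bonds from that carbon.

That leaves three things open on the board. How high is the climb for each member? Which other quantity moves from member to member along with it? And how do C8-S6 and C4-S6 share the work at the saddle point?

Before any energy we fix our terms: the level is ωB97M-V/def2-TZVP//B3LYP-D3(BJ)/def2-SVP in the gas phase and the energies are given in electronic energy, unless something else is named; a barrier is counted from the reactant at its lowest located minimum. We set the members side by side in pairs, and we start with one pair: the barrier in electronic energy above the reactant at its lowest located minimum at ωB97M-V/def2-TZVP//B3LYP-D3(BJ)/def2-SVP in the gas phase for the 2-chlorophenyl member, 34.5 kcal/mol, and that for the bromo member, 34.6 kcal/mol, are about the same. The other pair comes next: the barrier in electronic energy above the reactant at its lowest located minimum at ωB97M-V/def2-TZVP//B3LYP-D3(BJ)/def2-SVP in the gas phase for the 3,5-difluorophenyl member, 33.9 kcal/mol, and that for the trifluoromethoxy member, 33.2 kcal/mol, are about the same. Beside these we write a range of 1.4 kcal/mol between the lowest and the highest value of the barrier in electronic energy above the reactant at its lowest located minimum at ωB97M-V/def2-TZVP//B3LYP-D3(BJ)/def2-SVP in the gas phase in the series.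

We take one other quantity at a time. Does the reaction energy go along with the barrier? In rising order of the reaction energy in electronic energy between the separate, relaxed molecules of the two sides at ωB97M-V/def2-TZVP//B3LYP-D3(BJ)/def2-SVP in the gas phase: the trifluoromethoxy member, 12.8 kcal/mol, and the bromo member, 13.7 kcal/mol, about the same; the 3,5-difluorophenyl member, 15.7 kcal/mol; the 2-chlorophenyl member, 17.0 kcal/mol.

We leave that order on the board and turn to the geometry at the saddle point. How long is each breaking bond there? In rising order of the length of C8-S6 at the transition state: the 3,5-difluorophenyl member, 2.19 Å; the 2-chlorophenyl member, 2.23 Å, and the bromo member, 2.23 Å, about the same; the trifluoromethoxy member, 2.29 Å. For the other breaking bond we note C4-S6 measuring 2.42 Å at the transition state of the bromo member and C4-S6 measuring 2.43 Å at the transition state of the 3,5-difluorophenyl member. Beside those we write C4-S6 measuring 2.39 Å at the transition state of the 2-chlorophenyl member and C4-S6 measuring 2.35 Å at the transition state of the trifluoromethoxy member.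

A length is one measure of a bond, and we want a second one for the same pair: how far has each bond changed? The convention comes in here: by bond order is meant the Wiberg bond order in the IAO basis, at B3LYP-D3(BJ)/def2-SVP. We take the two phenyl members in turn. C8-S6 has made 50% of its change in bond order at the transition state of the 2-chlorophenyl member, and C4-S6 has made 58% of its change in bond order. C8-S6 has made 47% of its change in bond order at the transition state of the 3,5-difluorophenyl member, and C4-S6 has made 61% of its change in bond order. Bromine on C5 comes next. C8-S6 has made 47% of its change in bond order at the transition state of the bromo member, and C4-S6 has made 61% of its change in bond order. Then we come to oxygen on C5. C8-S6 has made 52% of its change in bond order at the transition state of the trifluoromethoxy member, and C4-S6 has made 57% of its change in bond order. Reading those two values as the calculation does, C4-S6 and C8-S6 are about equally far along at the transition state of the trifluoromethoxy member.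

And where does the saddle point stand on the way from ring to open chain? The transition state is central in all four members.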